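`C[C:1](C#N)=[N+:3]=[N-:6].N#C[C:8]#[CH:5]>>C[C@:1]1(C#N)[N:3]=[N:6][CH:5]=[C:8]1C#N`

`C[C:1](C#N)=[N+:3]=[N-:6].Cl[C:8]#[CH:5]>>C[C@:1]1(C#N)[N:3]=[N:6][CH:5]=[C:8]1Cl`

The two reactions shown share their class: either one, taken from left to right as drawn, is a 1,3-dipolar cycloaddition of a diazo compound to an alkyne.

One thing changes between the two reactions: the group on C8, a cyano group in the cyano member and a chloro group in the chloro member. On the left-hand side of each stand two molecules. One is the same diazo compound in both, with C1, N3 and N6 in a chain, a positive formal charge on N3 and a negative one on N6. The other is a terminal alkyne, C8 triple-bonded to C5, with a hydrogen on C5. On the right-hand side stands one molecule with no formal charges, holding a ring of five atoms: C1, N3, N6, C5 and C8. Two bonds are new there, C1-C8 and N6-C5, and they close the ring. No bond between the labelled atoms is gone outright. C1-N3 drops to a single bond, and C8-C5, triple on the left, is a double bond on the right. The changed group sits directly on C8, an atom whose bonds change: on the left on an alkyne carbon, on the right on a ring carbon.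

Both reaction energies are defined alike: the difference between the separate, relaxed molecules of the two sides, with the left-hand side subtracted; structures are not part of the comparison: reactants and products are those optimised at B3LYP-D3(BJ)/def2-SVP for both levels; which member has the lower, that is the more negative, reaction energy is said only for differences above 1.0 kcal/mol; the four reaction energies are electronic energies, computed for the gas phase.

At B3LYP-D3(BJ)/def2-SVP, -45.2 kcal/mol is computed as the reaction energy of the cyano member, -52.4 kcal/mol as that of the chloro member; the chloro member's reaction energy is the lower of the two, by 7.2 kcal/mol.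

At B3LYP-D3(BJ)/def2-TZVP the cyano member shows a reaction energy of -41.6 kcal/mol, the chloro member one of -48.2 kcal/mol: the chloro member is lower in reaction energy by 6.6 kcal/mol.

On paper, the chloro member's reaction forwards and the cyano member's backwards add up to an exchange, whose energy is the chloro member's reaction energy less the cyano member's.

Putting B3LYP-D3(BJ)/def2-TZVP in place of B3LYP-D3(BJ)/def2-SVP shifts the cyano member's reaction energy by +3.6 kcal/mol and the chloro member's by +4.2 kcal/mol; the difference was -7.2 kcal/mol and becomes -6.6 kcal/mol: a change of 0.6 kcal/mol.

For 566 counted pairs from 491 reactions of the class, 0.6 kcal/mol is the median size of a difference's change, 5.3 kcal/mol that of a reaction energy's shift; in eight pairs out of ten the change is 1.2 kcal/mol or less; ranking is possible at B3LYP-D3(BJ)/def2-SVP for 448 pairs: at B3LYP-D3(BJ)/def2-TZVP the ranking comes out the same in 390, opposite in 3, too close to call in 55; this pair is one of the pairs counted for the class.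

For a pair of the class that was not counted, take the difference at B3LYP-D3(BJ)/def2-TZVP to be its value at B3LYP-D3(BJ)/def2-SVP: within 1.2 kcal/mol of that value eight times out of ten; the lower member stays the lower in 390 of 448 pairs that can be ranked; single reaction energies are shifted at least twice as much, 5.3 kcal/mol against 0.6 kcal/mol in the median; the counts compare one setting with the other and give no verdict on either level.

The rule, applied to this pair, misses by 0.6 kcal/mol, within the 1.2 kcal/mol allowed; the chloro member stays the lower member, at B3LYP-D3(BJ)/def2-SVP and at B3LYP-D3(BJ)/def2-TZVP.

How often such an estimate holds was counted on some computed cases of the class; for further cases it may hold less often.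

On the same geometries the more reliable ωB97M-V/def2-TZVP gives reaction energies of -50.8 kcal/mol for the cyano member and -56.3 kcal/mol for the chloro member.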